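`CC[C@:9](CC(=O)C(F)(F)F)([CH2:4]C)[Se@:8](C)=[O:1]`

Let me start from the reactant. C9 carries four groups: Se8, an ethyl group, a methylene leading to a carbonyl with a trifluoromethyl group, and C4, the methylene of a second ethyl group. Se8 bears a methyl group and O1, doubly bonded as drawn. H4 is one of the hydrogens on C4.

The reaction as drawn is `CC[C@:9](CC(=O)C(F)(F)F)([CH2:4]C)[Se@:8](C)=[O:1]>>CC/[C:9](CC(=O)C(F)(F)F)=[CH:4]\C.C[Se:8][OH:1]`.

Now I count the changes. Two bonds break and one forms. O1 takes H4, and O1-H4 forms. C4-H4 breaks. C9-Se8 breaks. C4-C9 rises to a double bond, and O1-Se8 drops to a single bond. I am left with two products, `C/C=C(\CC)CC(=O)C(F)(F)F` and `C[Se]O`, and selenium now carries its methyl group and a hydroxyl group.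

The step drawn here, read from left to right, is a selenoxide syn elimination.

I need a level for the geometry. The saddle point and the minima on both sides were optimised at B3LYP-D3(BJ)/def2-SVP, for the gas phase. Two further levels, ωB97M-V/def2-TZVP and ωB97X-D/def2-TZVP, are single points on those geometries. Three questions are open. How high is the barrier at the geometry's own level? What does each single-point level give for this saddle point? How far does each stand from the geometry's own number?

Now the energies: what follows is electronic energy at B3LYP-D3(BJ)/def2-SVP in the gas phase, with each barrier counted from the reactant at its lowest located minimum, wherever nothing else is named. I start at the geometry's own level, and this step has a 17.9 kcal/mol barrier at B3LYP-D3(BJ)/def2-SVP in the gas phase, in electronic energy, above the reactant at its lowest located minimum. I move to the first single point, and the step has a 26.2 kcal/mol barrier at ωB97M-V/def2-TZVP//B3LYP-D3(BJ)/def2-SVP in the gas phase, in electronic energy, above the reactant at its lowest located minimum. The second single point comes out as a 25.3 kcal/mol barrier at ωB97X-D/def2-TZVP//B3LYP-D3(BJ)/def2-SVP in the gas phase, in electronic energy, above the reactant at its lowest located minimum.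

What about the two sides of the step? I write down a reaction energy of 1.2 kcal/mol at B3LYP-D3(BJ)/def2-SVP in the gas phase, in electronic energy, between the separate, relaxed molecules of the two sides. Next comes a reaction energy of -0.8 kcal/mol at ωB97M-V/def2-TZVP//B3LYP-D3(BJ)/def2-SVP in the gas phase, in electronic energy, between the separate, relaxed molecules of the two sides. The remaining entry is a reaction energy of -2.1 kcal/mol at ωB97X-D/def2-TZVP//B3LYP-D3(BJ)/def2-SVP in the gas phase, in electronic energy, between the separate, relaxed molecules of the two sides.

Now I return to the barrier and take the shifts in the same order. With B3LYP-D3(BJ)/def2-SVP as the reference, ωB97M-V/def2-TZVP//B3LYP-D3(BJ)/def2-SVP gives a barrier, counted from the reactant at its lowest located minimum, that is 8.3 kcal/mol higher, in electronic energy in the gas phase. And for the remaining level, with B3LYP-D3(BJ)/def2-SVP as the reference, ωB97X-D/def2-TZVP//B3LYP-D3(BJ)/def2-SVP gives a barrier, counted from the reactant at its lowest located minimum, that is 7.4 kcal/mol higher, in electronic energy in the gas phase.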